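`C/N=[C:1]1/CO[CH2:7][O:6]1`

The ring of atoms in which the bonds change, C1, H7, C7 and O6 at the saddle point, has four members in the reaction `C/N=[C:1]1/CO[CH2:7][O:6]1>>C/N=[CH:1]/CO[CH:7]=[O:6]`. This step is classed by the bonds that change in it: a carbon-hydrogen bond forms, a carbon-hydrogen bond breaks, a carbon-oxygen bond breaks and a carbon-oxygen single bond becomes a double bond; the other members are steps that start from one molecule, taken from two public data sets and computed anew, that share this pattern. Membership goes by the changing bonds and by which of them share an atom, not by what else the molecule bears; the largest member has 9 non-hydrogen atoms. The reactant is a five-membered ring of three carbon and two oxygen atoms, and neither structure bears a formal charge. C1 carries a double bond to a nitrogen outside the ring, and that nitrogen bears a methyl group. The ring neighbours of C1 are O6 and a methylene carbon, and C1 holds no hydrogen. C7 lies between O6 and the other ring oxygen, which links it to that methylene carbon. C7 bears H7 and one further hydrogen. O6 has two bonds, to C1 and to C7, and carries no hydrogen. C1 and C7 are both bonded to O6, so H7 ends on the other carbon of that oxygen: the C7-H7 bond breaks and the new C1-H7 bond forms. In the same step the C1-O6 bond breaks, which opens the five-membered ring, and the C7-O6 bond rises to a double bond. The product is an open chain with a new formyl group: C7 bears the double bond to O6 and one hydrogen, and C1 bears the former H7 in place of O6. One level throughout, B3LYP-D3(BJ)/def2-SVP, gas phase, geometries and harmonic frequencies included; in this class one molecule passes through the saddle point; each barrier is taken from the minimum at the reactant end of the path. The energy that vibrations keep at absolute zero, the zero-point energy, differs between starting point and saddle point: that difference is added to the electronic barrier. -5.0 kcal/mol: that is the correction of this step, whose barrier is 73.1 kcal/mol in electronic energy and 68.1 kcal/mol with zero-point energy. 63 of this class's steps give a median correction of -4.3 kcal/mol; their middle four fifths span -5.5 kcal/mol to -3.4 kcal/mol; the step told here lies inside that range. For a further step of the class: its electronic barrier less 4.3 kcal/mol, margin 1.2 kcal/mol: enough in at least four of five counted steps. Tried on this step: 73.1 kcal/mol with 4.3 kcal/mol taken off comes to 68.8 kcal/mol; the calculation gives 68.1 kcal/mol: 0.7 kcal/mol off, inside the margin.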